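The forecaster in this case could see the drawn structures, the bonds that change, the level, the medium and the question put to it, and it could see no number of the calculation. The step as drawn is `Fc1cc(F)cc(-[n:7]2[n:9][cH:1][n:2][n:5]2)c1>>Fc1cc(F)cc([N-:7][N+:9]#[CH:1])c1.[N:2]#[N:5]`. The step drawn here, read from left to right, is a loss of dinitrogen from a 2-substituted tetrazole to a nitrile imine. On the left stands a ring of five atoms, in the order N7, N9, C1, N2, N5. N7 carries a phenyl ring with two fluorine atoms, and C1 carries the one hydrogen of the five-membered ring. Two bonds break, C1-N2 and N7-N5. The pair N2 and N5 departs as `N#N`. The other product, `[CH:1]#[N+:9][N-:7]c1cc(F)cc(F)c1`, has a formal negative charge on N7, a formal positive charge on N9 and a triple bond from N9 to C1.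

From these structures the forecaster reasoned that opening the ring would be costly in enthalpy. It reasoned that the stabilization of the ring would be lost and that the step would stay uphill despite the release of dinitrogen. It expected that cost to appear in the barrier. The forecaster argued that the fluorinated phenyl group would help N7 carry its negative charge. It reasoned that this help would bring its barrier estimate down somewhat. The forecaster mistakenly judged C1-N2 to be the weaker of the two ring bonds, when in such a tetrazole the weaker is the nitrogen-nitrogen bond, N7-N5. It expected the growing triple bond between C1 and N9 to pull C1 away from N2. The forecaster concluded that C1-N2 should be the longer of the two at the transition state. It reasoned that much of the bond breaking would be done while the dinitrogen was still close. It concluded that an uphill step of this kind should have a late transition state.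

The account of the calculation can open with the height of the climb. Here the level is B3LYP-D3(BJ)/def2-SVP in the gas phase, energies are told in enthalpy and a barrier is measured from the minimum at the reactant end of the path, save where something else is named. Energies evaluated with other methods on the optimised geometries give a 41.7 kcal/mol barrier in enthalpy above the minimum at the reactant end of the path at M06-2X/6-311+G(d,p)//B3LYP-D3(BJ)/def2-SVP in the gas phase. A second such evaluation gives a 46.4 kcal/mol barrier in enthalpy above the minimum at the reactant end of the path at ωB97X-D/def2-SVP//B3LYP-D3(BJ)/def2-SVP in the gas phase. A third has a 43.3 kcal/mol barrier in enthalpy above the minimum at the reactant end of the path at ωB97X-D/def2-TZVP//B3LYP-D3(BJ)/def2-SVP in the gas phase. The method that optimised the geometries gives a 35.8 kcal/mol barrier in enthalpy above the minimum at the reactant end of the path at B3LYP-D3(BJ)/def2-SVP in the gas phase. The blind forecast of 38.0 kcal/mol for the barrier in enthalpy above the minimum at the reactant end of the path at B3LYP-D3(BJ)/def2-SVP in the gas phase turned out 2.2 kcal/mol too high.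

For the step as a whole, the calculation has a 14.6 kcal/mol reaction energy in enthalpy between the minima at the two ends of the path at B3LYP-D3(BJ)/def2-SVP in the gas phase. The surrounding medium is the next question, and four continuum treatments address it. Going from the gas phase to a conductor-like polarizable continuum model of acetonitrile at B3LYP-D3(BJ)/def2-SVP, in electronic energy, raises the barrier, counted from the reactant at its lowest located minimum, by 1.4 kcal/mol. Going from the gas phase to the SMD (solvation model based on density) continuum model of acetonitrile at B3LYP-D3(BJ)/def2-SVP, in electronic energy, raises the barrier, counted from the reactant at its lowest located minimum, by 3.0 kcal/mol. Going from the gas phase to a conductor-like polarizable continuum model of toluene at B3LYP-D3(BJ)/def2-SVP, in electronic energy, moves the barrier, counted from the reactant at its lowest located minimum, by 0.9 kcal/mol: the two values count as about the same. Going from the gas phase to the SMD (solvation model based on density) continuum model of toluene at B3LYP-D3(BJ)/def2-SVP, in electronic energy, raises the barrier, counted from the reactant at its lowest located minimum, by 2.3 kcal/mol.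

The geometry of the saddle point comes next, one breaking bond at a time. The optimised ring has C1-N2 at 1.36 Å at the reactant end of the path, and the saddle point has C1-N2 at 1.77 Å at the transition state. The forecast of 2.05 Å for C1-N2 turned out 0.28 Å too long. Turning to the bond at the substituted nitrogen, the ring has N7-N5 at 1.33 Å at the reactant end of the path, and the saddle point has N7-N5 at 2.29 Å at the transition state. The forecast of 1.90 Å for N7-N5 turned out 0.39 Å too short.

For the electronic side of the same structure, charges are IAO charges and bond orders are Wiberg bond orders in the IAO basis. The two breaking bonds appear as C1-N2 with a bond order of 0.54 at the transition state and N7-N5 with a bond order of 0.25. The calculation also has C1-N9 with a bond order of 1.90 and N5-N2 with a bond order of 2.58. The bond order of N7-N5 at the transition state, 0.25, is smaller than that of C1-N2, 0.54.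

What remains is the course of the path and the position of the saddle point on it. On the course, the path runs in two stages through a single transition state, with no minimum between them. Along the path C1-N2 lags behind N7-N5. The pair of breaking bonds has a synchronicity of 0.86 at the transition state. C1-N2 stands at 60% of its change in bond order at the transition state. N7-N5 stands at 80% of its change in bond order. The two breaking bonds have made 70% of their change in bond order on average. The blind forecast that the transition state would be late holds: this is a late transition state.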